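Let us put the bond changes on the board. In `CC1OC[CH2:3][O:9]1` the carbon C3 carries two hydrogens, H3a and H3b, and sits next to the ring oxygen O9. C3-H3a breaks, C3-H3b breaks, and H3a-H3b forms. Both hydrogens leave from one and the same carbon, so the reacting atoms C3, H3a and H3b make a ring of three atoms at the saddle point. What remains is `C[C@@H]1OC[C-]=[O+]1`, drawn with a formal negative charge on C3 and a formal positive charge on O9, next to `[H][H]`. The methyl group and the other ring oxygen keep all their bonds as drawn.

Now suppose we have only these drawings. What would we say? A forecaster in that position reasoned as follows. Two bonds from carbon to hydrogen would be given up for a single bond between the hydrogens plus a divalent carbon, so the step should cost a great deal of energy. The neighbouring oxygen should help that carbon with its lone pair, yet the forecaster expected this help to develop slowly on the way up, so that it should take only a small amount off the barrier that extrusions of dihydrogen of this type usually have. From the heavy energy cost the forecaster went on to expect a late transition state, with the two hydrogens already close to their distance in the free molecule and stretched only slightly beyond it. The forecaster also expected an unsymmetrical departure: one hydrogen should still sit close to the carbon while the other swings out, and H3b was taken to be the distant one.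

Then we turn to the calculation, done at B3LYP-D3(BJ)/def2-SVP in the gas phase. We start with the geometry, where this level gives H3a-H3b at 0.96 Å and C3-H3a at 1.26 Å and C3-H3b at 1.80 Å at the transition state. For reference, the two ends of the path have C3-H3b measuring 1.10 Å at the reactant end of the path and H3a-H3b measuring 0.77 Å at the product end of the path. The bond orders speak next: H3a-H3b has come 38% of the way from its reactant to its product Wiberg bond order at the transition state, and C3-H3b has come 50% of the way from its reactant to its product Wiberg bond order. Over the whole set we find a mean progress of 43% over the three forming and breaking bonds (by Wiberg bond order). The oxygen neighbour shows up as O9-C3 with a Wiberg bond order (IAO basis) of 1.25. On the course of the path, the path runs in one stage, and the saddle point has a single imaginary frequency of 983i cm-1.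

Only now the energy. This level of theory gives a barrier of 83.6 kcal/mol in electronic energy above the minimum at the reactant end of the path, and beside it a reaction energy of 70.5 kcal/mol in electronic energy.

So we go through the guesses one at a time. On the height: the forecast of 78.0 kcal/mol for the barrier in electronic energy came out 5.6 kcal/mol too low. On the new bond between the hydrogens: the blind forecast of 0.98 Å for H3a-H3b at the transition state came out 0.02 Å too long, which counts as a hit. On the distant hydrogen: the forecast of 1.55 Å for C3-H3b came out 0.25 Å too short. On where the saddle point lies along the path: the blind forecast that the transition state would be late does not hold: this is a central transition state.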